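What becomes of each atom in this step, going from the one molecule on the left to the two on the right?

Start with the drawing, `CC[CH2:8][C:4](=O)[CH:5]=[N+:3]=[N-:1]>>CC[CH2:8][CH:5]=[C:4]=O.[N:3]#[N:1]`: in the reactant, the carbonyl carbon C4 bears a propyl chain, attached through its methylene carbon C8, and the neighbouring carbon C5 bears a hydrogen and the diazo group, N3 and N1.

The step drawn here, read from left to right, is a Wolff rearrangement.

Take the two sides in turn. The reactant `CC[CH2:8][C:4](=O)[CH:5]=[N+:3]=[N-:1]` is a ketone with formal charges on its diazo group: plus on N3, minus on N1. The product side holds two neutral molecules: `CC[CH2:8][CH:5]=[C:4]=O` is a ketene, and `[N:3]#[N:1]` is dinitrogen, made of N3 and N1. Now the bonds. C8-C5 is the new bond, and it places the propyl chain on C5. C8-C4 breaks, and C5-N3 breaks. C4-C5, a single bond in the reactant, rises to a double bond. N3-N1, double as drawn in the reactant, is a triple bond in dinitrogen.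

Energies, geometries and harmonic frequencies alike come from B3LYP-D3(BJ)/def2-SVP, gas phase; for both reaction energies the reactant side's energy is taken off the product side's: a difference between the separate, relaxed molecules of the two sides; the class is one in which one molecule becomes two; each species counts as an ideal gas at 1 atm, 298.15 K. This step's reaction energy is -21.7 kcal/mol in electronic energy and -33.6 kcal/mol in free energy: a correction of -11.9 kcal/mol. By itself the entropy term is -10.2 kcal/mol: each of the two products has translation and rotation of its own, where the one reactant had a single share; the remaining -1.7 kcal/mol of the correction comes from zero-point energy and thermal enthalpy. Taking every class together, over 8,144 computed steps in which one molecule becomes two, none larger than 24 non-hydrogen atoms, the corrections centre on a median of -15.1 kcal/mol, with four in five between -17.1 kcal/mol and -13.3 kcal/mol; without a class to go by, the estimate is the electronic reaction energy less 15.1 kcal/mol, give or take 2.0 kcal/mol. The margin is too narrow for some kinds of splitting, though, which take off about 18 kcal/mol. Narrowed to this class (110 counted steps) the median correction is -12.7 kcal/mol and four in five fall between -13.3 kcal/mol and -12.1 kcal/mol; this step's own correction lies over that range. To estimate the reaction energy in free energy of a further step of this class, take 12.7 kcal/mol off its electronic reaction energy and allow 0.6 kcal/mol, as far as that range reaches from the median; it is the correction's spread that the margin measures: how accurate the reaction energy is at this level is another matter. This step by the coarser rule: -36.8 kcal/mol, against -33.6 kcal/mol from the calculation, a gap of 3.2 kcal/mol, outside that rule's margin of 2.0 kcal/mol. Worked with the class's median, -21.7 kcal/mol less 12.7 kcal/mol comes to -34.4 kcal/mol, 0.8 kcal/mol from the computed -33.6 kcal/mol, outside the class's margin of 0.6 kcal/mol; of the two the class's rule lands nearer. B3LYP-D3(BJ)/def2-SVP puts this step's electronic reaction energy too high: on the same geometries ωB97M-V/def2-TZVP gives -32.6 kcal/mol.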